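Start with the groups on and next to the reacting atoms, as you can read them off this drawing: `COC(=O)[C:8]1=[C:4](C(=O)C(F)(F)F)[N:2](C)[C:10](=[O:6])[C:5]1=[O:3]>>COC(=O)[C:8](/[C:4](C(=O)C(F)(F)F)=[N:2]/C)=[C:5]=[O:3].[C-:10]#[O+:6]`. The step drawn here, read from left to right, is a loss of carbon monoxide from a pyrrole-2,3-dione to an imidoylketene. The reactant is a five-membered ring of one nitrogen and four carbons. Who sits where? N2 carries a methyl group and has C4 and C10 as its ring neighbours. C4 carries a trifluoroacetyl group, which is a ketone carbonyl bearing a trifluoromethyl group, and it has a double bond to C8. C8 carries the methyl ester group and is bonded to C5. C5 and C10 are bonded to each other, and both are carbonyl carbons: C5 has its double bond to O3, C10 has its double bond to O6.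

Which bonds are gone on the product side? Two bonds break, N2-C10 and C10-C5, and the ring is open. Which bonds are new? Between atoms that were apart in the reactant, none. The new double bonds stand between atoms already joined: N2-C4 rises to a double bond, C5-C8 rises to a double bond, and C8-C4 drops to a single bond.

What are the two molecules on the right? One is carbon monoxide, drawn with a triple bond between C10 and O6 and a formal charge on each atom. The other is an open chain: its ketene end runs O3, C5, C8, with a double bond on either side of C5, and its other end is N2 with the methyl group.

All energies are electronic energies in the gas phase; by reaction energy is meant the difference between the separate, relaxed molecules of the two sides; both levels are run on one set of geometries, from B3LYP-D3(BJ)/def2-SVP. From B3LYP-D3(BJ)/def2-SVP to ωB97M-V/def2-TZVP this step's reaction energy goes from 35.6 kcal/mol to 24.9 kcal/mol: the reaction energy shifts by -10.7 kcal/mol. Among the 226 steps counted for this class, the same change of level shifts the reaction energy by -10.5 kcal/mol in the median, by -11.2 kcal/mol to -9.6 kcal/mol in eight of ten; this step, one of those counted, lies inside that span. Given a further step of the class, the estimate of the reaction energy at ωB97M-V/def2-TZVP is the value at B3LYP-D3(BJ)/def2-SVP less 10.5 kcal/mol, with a margin of 0.9 kcal/mol (how far that span reaches from its median); it is the shift's spread that the margin measures: how near either level comes to the true value is another matter. For this step the rule yields 35.6 kcal/mol less 10.5 kcal/mol, that is 25.1 kcal/mol; at ωB97M-V/def2-TZVP the calculation gives 24.9 kcal/mol; the two values lie 0.2 kcal/mol apart, inside the margin.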